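The starting molecule is an open chain: an acetamidine-type carbon carrying a methyl and an amino group, joined through a nitrogen-nitrogen link to a guanidine-type carbon with its imino and amino groups. It splits into a diazene-imine fragment and formamidine.

`[H]/N=[C:9](\N)[NH:8]/[N:3]=[C:5](/C)[NH2:1]>>[H]/[N:1]=[C:5](C)/[N:3]=[N:8]\[H].[H]/N=[CH:9]\N`

C9-H1 forms; N1-H1 and N8-C9 break. The reacting atoms form a ring of six atoms at the transition state. In the calculation, at the product end of the path the product molecules lie side by side in one complex.

The IAO charges on the named atoms, at B3LYP-D3(BJ)/def2-SVP, in e, each at the reactant end of the path, at the transition state and at the product end: H1 0.27, 0.20, 0.12; N1 -0.50, -0.42, -0.43; C5 0.27, 0.25, 0.26; N3 -0.32, -0.17, -0.13; N8 -0.24, -0.24, -0.22; C9 0.35, 0.13, 0.14.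

C9 is the guanidine-type carbon, which carries the imino and amino groups and ends up holding the former H1 in formamidine; the largest shift toward negative charge among the named atoms on the way to the transition state is C9's: 0.22 e. N3 is the chain nitrogen drawn with a double bond to the methyl-bearing carbon C5 and a single bond to N8, and among the named atoms N3 has become more positive by 0.15 e on the way to the transition state, more than any other. Of the whole shift in charge on the named atoms the larger part lies before the transition state.

Bond by bond, the Wiberg order (IAO basis, at B3LYP-D3(BJ)/def2-SVP) at the reactant end of the path, the transition state, the product end: C9-H1 0.00, 0.40, 0.92; N1-H1 0.79, 0.47, 0.00; N8-C9 1.16, 0.27, 0.00; C5-N1 1.22, 1.48, 1.92; C5-N3 1.66, 1.31, 0.95; N8-N3 1.02, 1.56, 1.97.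

N8-C9 ties the hydrazine nitrogen to the guanidine-type carbon, and N1-H1 belongs to the amino group at the other end of the chain; among the bonds that form or break the one furthest along at the transition state is N8-C9, which breaks, at 77% of its change in bond order; the one least far along is N1-H1, which breaks, at 40%. The Wiberg orders of an atom's own changing bonds, summed at the reactant end of the path, then at the transition state, then at the product end: C9 (C9-H1 and N8-C9): 1.16, 0.67, 0.92, with its lowest value at the transition state; N3 (C5-N3 and N8-N3): 2.68, 2.87, 2.92, with a value at the transition state that is neither its lowest nor its highest by as much as 0.10.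

For this hydrogen transfer from the amino group to C9 with release of formamidine, the computed path has an 81.6 kcal/mol barrier in electronic energy above the minimum at the reactant end of the path at ωB97M-V/def2-TZVP//B3LYP-D3(BJ)/def2-SVP in the gas phase.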